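In `CNC(=O)[C@H]1C[C@@:9]2(C)[N:1]=[N:7][C@@H:8]1[N:4]=[N:6]2>>CNC(=O)[C@H]1C[C:9](C)=[N:1][N:7]=[CH:8]1.[N:4]#[N:6]`, the bonds that have to break are C9-N6 and N4-C8, and the bonds that change order are C9-N1, N6-N4, C8-N7 and N7-N1. As drawn, from left to right, this step is a retro-Diels-Alder loss of dinitrogen from the bicyclic adduct of an azine and an alkene.

The reactant `CNC(=O)[C@H]1C[C@:9]2(C)[N:6]=[N:4][C@H:8]1[N:7]=[N:1]2` is a bicycle with C9 and C8 as its bridgeheads. Three bridges of two atoms each join them. One is the nitrogen pair N1 and N7, doubly bonded to each other, with N1 on C9 and N7 on C8. One is the nitrogen pair N6 and N4, also doubly bonded to each other, with N6 on C9 and N4 on C8. The third is a two-carbon bridge: a methylene carbon on C9, and a ring carbon on C8 that bears the amide group. Each pair of bridges closes a six-membered ring. C9 carries a methyl group, and its other three bonds go to the methylene carbon, N1 and N6. C8 carries a hydrogen atom, and its other three bonds go to the amide-bearing carbon, N7 and N4. The amide nitrogen bears one methyl group and one hydrogen atom, and the bonds of that group stay as drawn.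

The drawing makes no new bond between atoms that are apart in the reactant. C9-N6 breaks, N4-C8 breaks, and N6-N4 rises to a triple bond, which gives dinitrogen, `N#N`. In the other nitrogen bridge, N7-N1 drops to a single bond, while C9-N1 and C8-N7 each rise to a double bond. What is new in `CNC(=O)[C@@H]1[CH:8]=[N:7][N:1]=[C:9](C)C1` is a single ring of six atoms, in which C9 has three neighbours and keeps its methyl group, and C8 has three neighbours and keeps its hydrogen atom. The amide-bearing carbon remains a stereocentre.

Both barriers count from the reactant at its lowest located minimum, at B3LYP-D3(BJ)/def2-SVP, with geometries and harmonic frequencies of that level, as an ideal gas at 298.15 K and 1 atm; in this class one molecule passes through the saddle point. Added here are the changes in zero-point energy and thermal enthalpy and the entropy term, which is minus the temperature times the change in entropy. In electronic energy 9.4 kcal/mol, in free energy 7.0 kcal/mol: this reaction's correction comes to -2.4 kcal/mol. By itself the entropy term is -0.7 kcal/mol: on one molecule's way to the saddle point, translation and nearly all rotation stay as they were. Over 214 counted reactions of the class: a median of -2.2 kcal/mol, -2.4 kcal/mol to -1.9 kcal/mol for four in five; here it lies at the lower end of that range. A margin of 0.3 kcal/mol around the electronic barrier less 2.2 kcal/mol took in at least four in five of these reactions: keep it for a further reaction. Here: 9.4 kcal/mol less 2.2 kcal/mol leaves 7.2 kcal/mol, against 7.0 kcal/mol computed: 0.2 kcal/mol apart, inside the margin.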